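The bonds to be made and broken can be read from this drawing: `CC[C:8]#[C:6][CH2:3][O:7][S:5]CC(=O)OC>>CC[C:8](=[C:6]=[CH2:3])[S@@:5](CC(=O)OC)=[O:7]`. The step drawn here, read from left to right, is a [2,3]-sigmatropic rearrangement of a propargylic sulfenate to an allenyl sulfoxide.

C8-S5 has to be made and C3-O7 has to be broken. The reactant is an open chain with no ring anywhere. C8 carries an ethyl group and is triply bonded to C6. C6 is joined to C3, a methylene carbon with two hydrogens. C3 holds O7, and O7 is singly bonded to S5, with the oxygen bridging the carbon chain and the sulfur. S5 has a second substituent, a methylene carbon joined to the carbonyl of a methyl ester. Sulfur therefore starts with two single bonds, one to O7 and one to that methylene carbon. C8 and S5, the pair that has to be joined, lie four bonds apart along the chain, with C6, C3 and O7 between them. At the saddle point the reacting atoms C8, C6, C3, O7 and S5 form a ring of five atoms.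

The product has the new C8-S5 bond, and C3-O7 is lost. O7-S5 rises to a double bond, leaving O7 attached to sulfur alone. C6-C3 rises to a double bond, and C8-C6, a triple bond in the reactant, is a double bond in the product. C3, C6 and C8 are now the three carbons of the allene. C3 is a methylene end with its two hydrogens, C6 bears its two double bonds, and C8 bears the ethyl group and S5. S5 keeps the methylene carbon of the ester arm and is drawn with a defined configuration.

Counted from the reactant at its lowest located minimum: electronic energies, gas phase, geometries from B3LYP-D3(BJ)/def2-SVP throughout. This step's barrier reads 21.5 kcal/mol at B3LYP-D3(BJ)/def2-SVP and 22.7 kcal/mol at ωB97M-V/def2-TZVP, a move by +1.2 kcal/mol. Over 65 steps of the class, computed alike, that change has a median of +1.4 kcal/mol; its middle eight tenths run from 0.0 kcal/mol to +2.8 kcal/mol: this step lies inside that span. In eight of ten or more of these steps the class's median, added to the barrier at B3LYP-D3(BJ)/def2-SVP, gave the barrier at ωB97M-V/def2-TZVP to within 1.4 kcal/mol: on a next step of the class computed alike allow for that much. For this step the sum is 22.9 kcal/mol and the barrier at ωB97M-V/def2-TZVP 22.7 kcal/mol: 0.2 kcal/mol apart, within the allowance; with nothing added the two barriers lie 1.2 kcal/mol apart; this step is itself among the 65 steps counted.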